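`F[C:2]1=[CH:11][CH2:7][CH:3]=[CH:10][CH2:6]1>>F[c:2]1[cH:11][cH:7][cH:3][cH:10][cH:6]1.[H][H]`

`COC(OC)[C:2]1=[CH:11][CH2:7][CH:3]=[CH:10][CH2:6]1>>COC(OC)[c:2]1[cH:11][cH:7][cH:3][cH:10][cH:6]1.[H][H]`

Read from left to right, both reactions drawn here are of one class: each is a loss of dihydrogen from a cyclohexa-1,4-diene to an arene.

One change separates these two structures: the group on C2 is a fluorine atom in the fluoro member and a dimethoxymethyl group in the dimethoxymethyl member, a carbon with one hydrogen and two methoxy groups, attached to C2 through that carbon. Everything else in the drawing is shared, labels included. Each reactant is a six-membered carbon ring with two double bonds. Going round it: C2, C11, C7, C3, C10, C6, back to C2. The double bonds are C11-C2 and C10-C3. C6 and C7 are the two methylene carbons, with C2 and C11 between them on one side of the ring and C10 and C3 on the other. Same bond changes for both members: H7-C7 breaks, C6-H6 breaks, and H7-H6 forms. That takes one hydrogen from each methylene carbon. Location of the group: C2 carries neither departing hydrogen and is bonded directly to C6, which puts the group next to a reacting atom. C7 is reached from C2 through C11. Products: dihydrogen from H7 and H6, plus a benzene ring with the group still on C2, fluorobenzene for the fluoro member and the dimethoxymethyl arene for the dimethoxymethyl member.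

Either member's barrier starts from the reactant at its lowest located minimum; all barriers here are electronic energies from one level, B3LYP-D3(BJ)/def2-SVP; at 1.0 kcal/mol or less a gap counts as too close to call; each structure is the one optimised in the gas phase, and the solvent model is laid on it by a single point.

The barriers in the gas phase are 50.2 kcal/mol for the fluoro member and 46.5 kcal/mol for the dimethoxymethyl member: the dimethoxymethyl member has the lower one, by 3.7 kcal/mol.

In a conductor-like polarizable continuum model of acetonitrile the calculation gives 50.0 kcal/mol for the fluoro member and 46.3 kcal/mol for the dimethoxymethyl member: the dimethoxymethyl member has the lower one, by 3.7 kcal/mol.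

Set against the gas phase, the conductor-like model of acetonitrile moves the fluoro member's barrier by -0.2 kcal/mol and the dimethoxymethyl member's by -0.2 kcal/mol; the gap, the dimethoxymethyl member's barrier less the fluoro member's, stays at -3.7 kcal/mol: no move, to the tenth.

Over 107 counted pairs, made of 71 reactions of this class, 0.3 kcal/mol is the median size of a barrier's move and 0.1 kcal/mol that of a gap's; eight of ten gaps move by 0.2 kcal/mol or less; counted over the 45 pairs whose gap is called in the gas phase: the same order in the conductor-like model of acetonitrile in 44, the other order in none, too close to call in 1; this pair is one of those counted.

With a further pair of the class in view, take the gap in the gas phase as the estimate of the gap in the conductor-like model of acetonitrile, usually to within 0.2 kcal/mol; a barrier by itself moves by 0.3 kcal/mol in the median, at least twice as far as a gap (0.1 kcal/mol); what is counted is how the change of medium carries through a pair, not the error of the continuum model.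

This pair's gap moves by 0.0 kcal/mol, within the 0.2 kcal/mol that eight of ten keep; the dimethoxymethyl member has the lower barrier in the gas phase and in the conductor-like model of acetonitrile alike: the order holds.

How often such an estimate holds was counted on some computed cases of the class; for further cases it may hold less often.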